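In `COc1ccc([C:5]#[N+:2][CH2-:7])cc1.N#CC[CH:1]=[CH2:9]>>COc1ccc([C:5]2=[N:2][CH2:7][CH2:9][C@@H:1]2CC#N)cc1`, the nitrile ylide carries a para-methoxyphenyl group on C5, and C7 is a bare methylene end; N2 stands between these two carbons with a formal positive charge, and C7 bears the formal negative charge. The partner is a terminal alkene: C9 is its unsubstituted methylene end, and C1 carries one hydrogen and a cyanomethyl group, whose methylene separates the cyano group from the double bond. Neither the methoxy group nor the cyano group is among the labelled atoms, and both appear unchanged in the product. The product as drawn holds a five-membered ring of one nitrogen and four carbons, so the chain of three atoms from the ylide and both alkene carbons all end up in it. Reading the connectivity, C5-C1 forms at one end of the chain and C7-C9 forms at the other, and C1-C9 drops to a single bond. Two pairings of ends are conceivable for these partners. In the drawn product the aryl group on C5 and the cyanomethyl group on C1 stand on neighbouring ring carbons, and the methylene carbons C7 and C9 are neighbours as well. No hydrogen moves: C7 and C9 are methylene carbons on both sides of the arrow, and C1 keeps its one hydrogen. The formal charges on N2 and C7 are absent from the product, and the carbon-nitrogen triple bond of the ylide stands there as a double bond within the ring. C1 is a stereocentre in the product, drawn with one configuration. How high is the barrier to joining these two partners, and how far does that figure differ from one calculation to the next?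

Energies are electronic, at B3LYP-D3(BJ)/def2-SVP; the barrier is counted from the complex of the two partners; each number in a solvent rests on single points at the gas-phase geometries and is set against the gas phase; 0.5 kcal/mol or less counts as about the same. For this ring-forming step the calculation finds a barrier of 7.4 kcal/mol in the gas phase. For acetonitrile, the conductor-like model raises the barrier by 0.7 kcal/mol; SMD raises it by 1.0 kcal/mol. For toluene, the conductor-like model raises the barrier by 0.4 kcal/mol; SMD raises it by 0.4 kcal/mol: both count as about the same as in the gas phase. Between the two solvents in the conductor-like model the barrier differs by 0.3 kcal/mol, which counts as about the same. By charge is meant the IAO charge. The labelled atoms are C5, N2 and C7 of the ylide, with the aryl group on C5, and C1 and C9 of the alkene, with the cyanomethyl group on C1; at them C5-C1 and C7-C9 form and C1-C9 drops to a single bond. The labelled atoms bear about as much charge, whatever its sign, at the transition state as at the reactant end of the path. Of every 100 steps computed alike whose labelled atoms bear about as much charge, signs aside, at the transition state, acetonitrile in the conductor-like model lowers the barrier in 48, leaves it about the same in 35 and raises it in 17: this step is one of the 17 with the higher barrier; in SMD acetonitrile raises this step's barrier.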